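A: The forecaster saw the two drawn structures, the list of bonds that change and the method. It saw no number from the calculation. The reaction is `[H]/[N:8]=[CH:6]\[C:3](=O)[OH:9]>>O=[C:3]=[CH:6][NH:8][OH:9]`.

B: What do the structures say by themselves?

A: In the reactant `[H]/[N:8]=[CH:6]\[C:3](=O)[OH:9]` the hydroxyl oxygen O9 sits on the carboxyl carbon C3. In the product `O=[C:3]=[CH:6][NH:8][OH:9]` it sits on the nitrogen N8. So C3-O9 breaks and O9-N8 forms. C3, C6, N8 and O9 are the reacting atoms, and at the transition state they form a ring of four atoms.

B: How did the forecaster get from there to a barrier?

A: The forecaster reasoned that a strong carbon-oxygen bond is given up for a weak nitrogen-oxygen bond and a cumulated ketene unit. It expected the barrier to stand above the cost of that exchange. It thought that the lone pairs on O9 and N8 would repel each other, and that the tight ring would give poor orbital overlap. Some charge separation or radical-pair character might soften the barrier a little, in the forecaster's view.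

B: And the geometry?

A: The forecaster expected a transition state that looks like the product. C3-O9 should be largely broken there, it reasoned, stretched close to what the ring allows. O9-N8 should be well toward its product length.

B: Then on to what was found at the saddle point.

The saddle point and the energies are the RGD1 data set's: electronic energies at B3LYP-D3/TZVP in the gas phase, each side as the set optimised it. The set assigned the saddle point to this reaction with a trained classifier and reports no path followed from it at a DFT level. Bond orders (Wiberg, IAO basis) and IAO charges are ours, at B3LYP-D3(BJ)/def2-SVP on the set's geometries.

A: I take the forming bond to begin with. The optimised saddle point has O9-N8 measuring 2.02 Å at the transition state. On that distance: the forecast of 1.75 Å for O9-N8 is 0.27 Å shorter than the calculated value.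

B: What about the breaking bond?

A: The same geometry shows C3-O9 measuring 2.23 Å. The forecast of 2.10 Å for C3-O9 is 0.13 Å shorter than the calculated value and counts as a hit.

B: Lengths are one gauge. What do the bond orders give?

A: The analysis has O9-N8 with a bond order of 0.51 and C3-O9 with a bond order of 0.30. As shares of each bond's change: O9-N8 stands at 50% of its change in bond order, and C3-O9 stands at 73% of its change in bond order.

B: Which of the two has come further?

A: At the transition state, O9-N8 is less advanced than C3-O9.

B: And the carbon-nitrogen frame between them?

A: There the calculation finds C6-N8 with a bond order of 1.46 at the transition state and C3-C6 with a bond order of 1.33.

B: How far along is the saddle point as a whole?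

A: The two forming and breaking bonds have made 62% of their change in bond order on average. As for its place between the two sides, the blind forecast that the transition state would be late holds: the transition state is late.

B: Now the energies. Where does the product lie?

A: The two sides differ by a reaction energy that comes to 61.9 kcal/mol.

B: And the way back?

A: The back reaction meets a reverse barrier of 31.1 kcal/mol above the product.

B: How high is the forward step?

A: The hydroxyl shift has a barrier of 93.0 kcal/mol above the reactant. Set against this height, the blind forecast of 85.0 kcal/mol for the barrier lies 8.0 kcal/mol under the calculated value.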